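In `COC(=O)[c:5]1[cH:9][cH:6]oc(=O)[cH:7]1.CO[C:3]#[C:8]C>>COC(=O)[C:5]1=[CH:9][C@@H:6]2OC(=O)[C@H:7]1[C:3](OC)=[C:8]2C` two bonds have to be made, C7-C3 and C6-C8, and none has to be broken outright, while C5-C9, C7-C5, C9-C6 and C3-C8 change their order. As drawn, from left to right, this step is a Diels-Alder reaction of a 2-pyrone with an alkyne. The pyrone `COC(=O)[c:5]1[cH:9][cH:6]oc(=O)[cH:7]1` is a six-membered ring of five carbons and one oxygen. Its ring oxygen links C6 to the lactone carbonyl carbon, and that carbonyl carbon is bonded to C7. Between C7 and C6 the ring runs through C5 and C9: this is a diene with double bonds at C7-C5 and C9-C6 and a single bond at C5-C9. C5 bears a methyl ester group, while C7, C9 and C6 each bear one hydrogen. The alkyne `C[C:8]#[C:3]OC` has its triple bond at C3-C8, with a methoxy group on C3 and a methyl group on C8. The two ends of the diene are joined to the two ends of the alkyne: C7, beside the lactone carbonyl carbon, bonds to C3, the carbon with the methoxy group, and C6, beside the ring oxygen, bonds to C8, the carbon with the methyl group. C5-C9 rises to a double bond, C7-C5 and C9-C6 each drop to a single bond, and C3-C8 drops to a double bond. The product `COC(=O)[C:5]1=[CH:9][C@@H:6]2OC(=O)[C@H:7]1[C:3](OC)=[C:8]2C` is bicyclic, with C6 and C7 as its bridgeheads, each bearing its hydrogen and drawn as a stereocentre. Its new ring holds six carbons, C7, C3, C8, C6, C9 and C5, and the lactone bridge of ring oxygen and carbonyl carbon spans C6 and C7. B3LYP-D3(BJ)/def2-SVP, gas phase, for energies, geometries and harmonic frequencies alike; in this class two molecules meet at the saddle point, and both barriers count from the separated molecules. The energy that vibrations keep at absolute zero, the zero-point energy, differs between starting point and saddle point: that difference is added. In electronic energy 17.6 kcal/mol, with zero-point energy 18.4 kcal/mol: this reaction's correction comes to +0.8 kcal/mol. Four in five of 157 counted reactions of the class show a correction from +0.5 kcal/mol to +1.0 kcal/mol, median +0.7 kcal/mol. What to try on a further reaction of the class: add 0.7 kcal/mol, allow a margin of 0.3 kcal/mol; at least four cases in five stayed inside that. For this reaction the sum is 18.3 kcal/mol, the computed barrier 18.4 kcal/mol: a gap of 0.1 kcal/mol, inside the margin.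

How often such an estimate holds was counted on some computed cases of the class; for further cases it may hold less often.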